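The fluorophenyl ring and the pyrazole arm with its bromophenol stay the same on both sides of the step, and that is the place to begin with your question of how this closure goes. Here is the step: `[Ru:1]<-1(=[CH:2]c2ccc(cc2)F)(<-[C]2N(C=CN2c2c(cccc2C)C)c2c(cccc2C)C)([Cl])([Cl])<-[CH2:4]=[CH:3]1Cn1nc(cc1)-c1c(ccc(c1)Br)O>>[Ru:1]1([Cl])([Cl])(<-[C]2N(c3c(cccc3C)C)C=CN2c2c(cccc2C)C)[C@H:3](Cn2nc(-c3cc(ccc3O)Br)cc2)[CH2:4][C@H:2]1c1ccc(F)cc1`

The step is the closure of a four-membered ring from a ruthenium carbene and a bound alkene. Arrows in the drawing mark ligand atoms that lend electrons to the metal, and arrows from neighbouring carbons stand for one side-on hold. The ligands on Ru1 at the start include a dixylyl imidazolylidene carbene and two chloride ligands. Ru1 also holds C2, the carbene carbon bearing the fluorophenyl ring, while C3 carries the pyrazole arm through a methylene and C4 is the unsubstituted end of the alkene. As drawn, C2-C4 forms; the side-on hold of the alkene gives way to a bond from C3 to Ru1. The new ring holds Ru1, C3, C4 and C2. The neural network potential OrbMol v2 provided geometries and energies; OrbMol v2 aims to copy ωB97M-V/def2-TZVPD, and a small network taught at this level on like steps corrected both geometries and energies. All three points were treated as singlets.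

The forecaster had the structures, the type of step, the method and a remark on the start, but no number. The forecaster noted that closure joined C2 to the unsubstituted alkene end C4, leaving both substituted carbons next to ruthenium, and it judged this the favourable orientation because the new carbon-carbon bond formed at the least hindered alkene carbon. It reasoned that the strongly donating imidazolylidene pushed electron density into the metal and supported the metallacycle, which pointed to an easy step. It expected the ortho methyl groups of the wings to press on the aryl group at C2 as that group bent out of its carbene plane. It judged that the fluorophenyl group lost conjugation with the carbene carbon on closure, at a cost that lifted the barrier somewhat above that of a simple methylidene, and it gave the fluorine and the remote bromophenol arm little say. Weighing the new sigma bonds against the lost pi bonds, the lost conjugation and the ring strain, the forecaster expected a step slightly uphill. With the end close in energy to the start, it placed the saddle point central to slightly late, with the forming bond still long.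

Counting starts at the first minimum, with gas-phase electronic energy. The answer to your question is a climb of 1.8 kcal/mol to the saddle point. The barrier rests on a single starting conformer. The guess for the barrier, 9.0 kcal/mol, turned out 7.2 kcal/mol too high. Zero-point energy is left out of the electronic energies. The end lies 3.3 kcal/mol below the start. The guess for the end minus the start, 1.5 kcal/mol, proved 4.8 kcal/mol too high. The end then faces a barrier of 5.1 kcal/mol for the way back. In one direction, forward or back, the barrier is near the error of the method.

How far along is the new bond? At the saddle point C2-C4 is 2.07 Å, after the step 1.58 Å. The forecast of 2.15 Å for C2-C4 at the saddle point lay 0.08 Å too long. The old alkene bond comes next. At the saddle point C3-C4 stands at 1.42 Å; it is 1.36 Å before the step and 1.59 Å after the step. Now turn to the metal. Ru1-C3 is 2.10 Å in the transition structure and 1.93 Å after the step. At the end C4 is within reach of Ru1, a contact that is not drawn. Ru1-C4 runs from 2.26 Å at the saddle to 2.20 Å after the step. Ru1-C2 is 1.84 Å before the step, 1.86 Å in the transition structure and 1.96 Å after the step. The angle C2-Ru1-C3 reads 97° at the saddle, against 110° before the step and 89° after the step.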